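`F[C:7]([CH:5]=[CH2:6])=[CH2:8].CNC(=O)[CH:9]=[CH2:1]>>CNC(=O)[C@H:9]1[CH2:6][CH:5]=[C:7](F)[CH2:8][CH2:1]1`

`Cl[C:7]([CH:5]=[CH2:6])=[CH2:8].CNC(=O)[CH:9]=[CH2:1]>>CNC(=O)[C@H:9]1[CH2:6][CH:5]=[C:7](Cl)[CH2:8][CH2:1]1`

The two reactions drawn here belong to one class: read from left to right, each is a Diels-Alder reaction.

The single change between the two structures is the group on C7: a fluorine atom in the fluoro member, a chlorine atom in the chloro member. In each member this substituted molecule is a diene, a chain of four carbons running C6, C5, C7, C8, with double bonds C6-C5 and C7-C8 at its two ends. The partner in both is an amide, with C9 and C1 joined by a double bond; C9 bears the methylcarbamoyl group, and C1 is a methylene end. Two bonds form: C6-C9 and C8-C1. Neither reaction breaks a bond outright. C6-C5, C7-C8 and C9-C1 each drop to a single bond, and C5-C7 rises to a double bond. The changed group stands on an inner carbon of the diene. C7 takes no new bond of its own; it is next to C8, an atom that forms one. The products are cyclohexenes: a six-membered ring of C9, C6, C5, C7, C8 and C1, holding the double bond C5-C7. The halogen stays on C7, and the methylcarbamoyl group stays on C9, a stereocentre as drawn.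

The zero of both barriers is the separated molecules; which barrier is the lower is said only for gaps over 1.0 kcal/mol; the barriers are given in electronic energy, all of them at B3LYP-D3(BJ)/def2-SVP; no structure is optimised anew in the solvent model: the geometries are the gas-phase ones.

In the gas phase the barrier is 11.4 kcal/mol for the fluoro member and 10.2 kcal/mol for the chloro member; the gap is 1.2 kcal/mol, and the lower barrier is the chloro member's.

The barriers in a conductor-like polarizable continuum model of toluene are 12.4 kcal/mol for the fluoro member and 11.1 kcal/mol for the chloro member; between the two lies a gap of 1.3 kcal/mol, the chloro member being the lower.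

Going from the gas phase to the conductor-like model of toluene, the barrier of the fluoro member moves by +1.0 kcal/mol, that of the chloro member by +0.9 kcal/mol; the chloro member's barrier less the fluoro member's makes a gap of -1.2 kcal/mol before the change and of -1.3 kcal/mol after, a move of 0.1 kcal/mol.

Among 3,493 counted pairs that 3,736 reactions of the class form, 0.4 kcal/mol is the median size of a barrier's move and 0.2 kcal/mol that of a gap's; eight of ten gaps move by 0.5 kcal/mol or less; where the gap is called in the gas phase, in 2,041 pairs, the order holds in the conductor-like model of toluene in 1,891, turns in none and is too close to call in 150; this pair is one of those counted.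

Where a further pair of the class comes in, the gap in the conductor-like model of toluene is estimated as the gap in the gas phase, plus or minus 0.5 kcal/mol in eight cases of ten; a single barrier is another matter: its median move, 0.4 kcal/mol, is at least twice the gap's, 0.2 kcal/mol; what is counted is what the change of medium does to a pair's gap, not the error of the continuum model.

This pair's gap moves by 0.1 kcal/mol, within the allowance of 0.5 kcal/mol; the order of the two holds, with the chloro member the lower in the gas phase as in the conductor-like model of toluene.

How often such an estimate holds was counted on some computed cases of the class; for further cases it may hold less often.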